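What happens in the step from `[H]/N=C(\C)[NH:3][O:2][CH3:4]` to `[H]/N=C(\C)[N@@H+:3]([O-:2])[CH3:4]`, and how high is its barrier?

Start with the groups around the reacting atoms in the reactant. N3 carries one hydrogen and is joined to a carbon that bears a methyl group and a double bond to an imine nitrogen, which has a hydrogen of its own. O2 stands between N3 and C4, and C4 is a methyl carbon with three hydrogens. The three reacting atoms lie in a row: N3, O2, C4. The bonds that change in this step: a carbon-nitrogen bond forms and a carbon-oxygen bond breaks; the members of its class, steps that start from one molecule, drawn from two public data sets and recomputed here, share this pattern. Membership goes by the changing bonds and by which of them share an atom, not by what else the molecule bears; the largest member has 10 non-hydrogen atoms.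

In this molecule the bond that forms is C4-N3 and the bond that breaks is C4-O2, in the same step, and the methyl group at C4 ends up on N3. Reactant and product are isomers. What is new in the product is the bond C4-N3: N3 now has four different neighbours, is drawn with a defined configuration and carries a formal positive charge. O2 has N3 as its sole neighbour and carries a formal negative charge.

B3LYP-D3(BJ)/def2-SVP, gas phase, for energies, geometries and harmonic frequencies alike; in this class one molecule passes through the saddle point, and both barriers count from the minimum at the reactant end of the path. Zero-point energy is what a molecule's vibrations keep at absolute zero; a barrier takes in its change from starting point to saddle point. With zero-point energy the barrier of this step reads 75.1 kcal/mol, in electronic energy 77.2 kcal/mol: they differ by the correction, -2.1 kcal/mol. Over 111 counted steps of the class: a median correction of -1.9 kcal/mol, -2.2 kcal/mol to -1.4 kcal/mol for four in five; this step's correction lies inside that range. A margin of 0.5 kcal/mol around the electronic barrier less 1.9 kcal/mol took in at least four in five of these steps: keep it for a further step. Here: 77.2 kcal/mol less 1.9 kcal/mol leaves 75.3 kcal/mol, against 75.1 kcal/mol computed: 0.2 kcal/mol apart, inside the margin.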